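Question: follow the step `O=C(C(F)(F)F)[C:2]1([C:9](=[O:1])[N-:5][Cl:6])CC1>>O=C(C(F)(F)F)[C:2]1([N:5]=[C:9]=[O:1])CC1.[Cl-:6]` bond by bond along its path, from the reactant end to the product end.

The reactant is an anion with a three-membered carbon ring. One ring carbon, C2, carries two carbonyl groups. One of them is a ketone carbonyl bearing the trifluoromethyl group, and it is drawn alike on both sides of the arrow. The other is C9, which holds O1 and N5. N5 carries the formal negative charge and the chlorine atom Cl6. On the right of the arrow, N5 is bonded to C2 and doubly bonded to C9, C9 is doubly bonded to O1, and Cl6 stands alone as chloride. Reading the two sides against each other, C2-N5 forms, C2-C9 breaks and N5-Cl6 breaks. C9-N5 rises to a double bond. C2 thus changes its partner from C9 to N5, and the negative charge passes from N5 to Cl6. The step drawn here, read from left to right, is a Hofmann rearrangement of an N-haloamide anion to an isocyanate and a halide ion.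

The path itself comes next, with its energies and bond orders. Unless something else is named, an energy here is an electronic energy at B3LYP-D3(BJ)/ma-def2-SVP (with p functions on hydrogen) in a conductor-like polarizable continuum model of water and a barrier is counted from the minimum at the reactant end of the path; the geometries were optimised in that medium too. Charges are IAO charges and bond orders are Wiberg bond orders in the IAO basis.

The bonds to look at are C2-N5, C2-C9 and N5-Cl6. Once 1% of the stretch of the path in which the bonds change lies behind, the electronic energy at B3LYP-D3(BJ)/ma-def2-SVP (with p functions on hydrogen) in a conductor-like polarizable continuum model of water has come to 5.8 kcal/mol above the minimum at the reactant end of the path; C2-N5 measures 2.30 Å (bond order 0.04), C2-C9 measures 1.57 Å (0.87), N5-Cl6 measures 1.99 Å (0.84).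

Where does the transition state lie? The transition state is reached at 39% of the stretch of the path in which the bonds change. The climb to it comes out as a 17.9 kcal/mol barrier at B3LYP-D3(BJ)/ma-def2-SVP (with p functions on hydrogen) in a conductor-like polarizable continuum model of water, in electronic energy, above the minimum at the reactant end of the path. Beside it stands a 24.2 kcal/mol barrier at ωB97M-V/def2-TZVP//B3LYP-D3(BJ)/ma-def2-SVP (with p functions on hydrogen) in a conductor-like polarizable continuum model of water, in electronic energy, above the minimum at the reactant end of the path.

Which of the bonds has come furthest at the transition state? At the transition state, C2-N5 is less advanced than N5-Cl6, and at the transition state, C2-C9 is less advanced than N5-Cl6.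

What does the average over the three forming and breaking bonds give for the transition state? The three forming and breaking bonds have made 44% of their change in bond order at the transition state, on average: by that measure (under 40% early, over 60% late) it is central; where it lies on the way, in per cent of the stretch, is another measure.

Do the bonds change together or one after the other? Along the path N5-Cl6 changes before C2-N5, and along the path C2-C9 lags behind N5-Cl6.

Where on the stretch does each of the three bonds reach the midpoint of its change? N5-Cl6 reaches half of its change at 31% of the stretch of the path in which the bonds change, C2-N5 reaches half of its change at 51% of that stretch, and C2-C9 reaches half of its change at 49% of that stretch.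

The path runs in one stage.

The next place to look is again the pair around C2, namely C2-N5 and C2-C9, with N5-Cl6 beside them. Once 49% of the stretch of the path in which the bonds change lies behind, the electronic energy at B3LYP-D3(BJ)/ma-def2-SVP (with p functions on hydrogen) in a conductor-like polarizable continuum model of water has come to 15.2 kcal/mol above the minimum at the reactant end of the path; C2-N5 measures 1.86 Å (bond order 0.49), C2-C9 measures 1.74 Å (0.46), N5-Cl6 measures 2.55 Å (0.14). At 49% of that stretch the path is not yet at its end: the energy there lies 58.4 kcal/mol above the minimum at the product end of the path. The step has a reaction energy of -43.2 kcal/mol at B3LYP-D3(BJ)/ma-def2-SVP (with p functions on hydrogen) in a conductor-like polarizable continuum model of water, in electronic energy, between the minima at the two ends of the path. This step's reaction energy is better taken from ωB97M-V/def2-TZVP, which on the same geometries gives -35.1 kcal/mol.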